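In `N#C[C:7]1=[C:8](c2ccc(C(F)(F)F)cc2)[C@@H:2]2O[C@H:4]1[CH:9]=[CH:5]2>>N#C[c:7]1[c:8](-c2ccc(C(F)(F)F)cc2)[cH:2]o[cH:4]1.[CH:5]#[CH:9]` the bonds to be made and broken all lie among the labelled atoms C2, C4, C5, C7, C8 and C9. The step drawn here, read from left to right, is a retro-Diels-Alder loss of an alkyne from a 7-oxanorbornadiene to a furan. The reactant is a bicycle with two bridgehead carbons, C2 and C4, each carrying one hydrogen. Three bridges join these bridgeheads: a single oxygen atom, a two-carbon unit of C5 and C9, and a two-carbon unit of C7 and C8. Each two-carbon unit is drawn with a double bond. C5 is attached to C2 and C9 to C4, and both carry one hydrogen apiece. C8 is attached to C2 and bears a phenyl ring with a trifluoromethyl group para to C8; C7 is attached to C4 and bears the cyano group. The carbon framework of the two bridges and the bridgeheads forms a six-membered ring, and the oxygen bridge divides it into two five-membered rings. Two bonds break, C2-C5 and C4-C9, and these are the two links that hold the unsubstituted bridge to the bridgeheads. Every other change is a change of order in a bond that already exists. C9-C5 rises from a double to a triple bond in ethyne, the departing alkyne. C2-C8 rises to a double bond, C7-C4 rises to a double bond, and C8-C7 drops to a single bond. The new ring is the five-membered furan, in which the oxygen stands between C2 and C4, each with its hydrogen, while C7 keeps the cyano group and C8 keeps the aryl group. Geometries from B3LYP-D3(BJ)/def2-SVP; on them electronic energies in the gas phase, barriers from the reactant at its lowest located minimum. -0.4 kcal/mol: by so much this step's barrier moves from B3LYP/def2-SVP, 39.8 kcal/mol, to B3LYP-D3(BJ)/def2-SVP, 39.4 kcal/mol. The class's own record, 153 steps computed alike: a median move of -0.1 kcal/mol, eight of ten from -0.5 kcal/mol to +0.7 kcal/mol: this step lies inside that span. Between B3LYP/def2-SVP and B3LYP-D3(BJ)/def2-SVP the class's median move is small, -0.1 kcal/mol: on a next step of this class computed alike it is the allowance that counts: 0.8 kcal/mol around the barrier at B3LYP/def2-SVP with the median added, as in eight of ten or more of these steps. For this step too the sum came within the allowance: 39.7 kcal/mol, 0.3 kcal/mol from its barrier at B3LYP-D3(BJ)/def2-SVP.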